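In `CC/[C:1](=[N:6]\C)[N-:7][N+:3]#[C:5]c1ccccc1>>CC[c:1]1[n:6](C)[c:5](-c2ccccc2)[n:3][n:7]1` one new bond has to be made, C5-N6, and the drawing asks for no bond to be broken outright. C5 bears the phenyl group, N6 the methyl group and C1 the ethyl group. The chain from N6 through C1, N7 and N3 reaches C5, so C5-N6 joins its two ends. The triazole ring of the product has five members. In the reactant, C5-N3 is drawn as a triple bond, C1-N6 as a double bond and N7-C1 as a single bond, and in the product each of these is a ring bond. The reactant carries a formal positive charge on N3 and a formal negative charge on N7; the product is drawn with neither.

As drawn, from left to right, this step is a ring closure of an N-imidoyl nitrile imine to a 4H-1,2,4-triazole.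

The saddle point and the minima on both sides were optimised at B3LYP-D3(BJ)/def2-SVP, and each other level named here is a single point on those geometries. How high is the barrier, how much energy does the step release, and how far do these numbers differ from level to level?

What follows is electronic energy at B3LYP-D3(BJ)/def2-SVP in the gas phase, with each barrier counted from the reactant at its lowest located minimum, wherever nothing else is named. The calculation assigns the step a 4.5 kcal/mol barrier at B3LYP-D3(BJ)/def2-SVP in the gas phase, in electronic energy, above the reactant at its lowest located minimum. For the two ends of the path it finds a -55.3 kcal/mol reaction energy at B3LYP-D3(BJ)/def2-SVP in the gas phase, in electronic energy, between the reactant and the product, each at its lowest located minimum.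

The first single point keeps the basis set of the optimisation and changes the functional, and it yields a 4.8 kcal/mol barrier at PBE0-D3(BJ)/def2-SVP//B3LYP-D3(BJ)/def2-SVP in the gas phase, in electronic energy, above the reactant at its lowest located minimum. In electronic energy in the gas phase, the change from B3LYP-D3(BJ)/def2-SVP to PBE0-D3(BJ)/def2-SVP//B3LYP-D3(BJ)/def2-SVP moves the barrier, counted from the reactant at its lowest located minimum, by 0.3 kcal/mol: the two values count as about the same. The two ends of the path are then separated by a -61.1 kcal/mol reaction energy at PBE0-D3(BJ)/def2-SVP//B3LYP-D3(BJ)/def2-SVP in the gas phase, in electronic energy, between the reactant and the product, each at its lowest located minimum.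

The next one keeps that functional and changes the basis set, which brings a 4.5 kcal/mol barrier at PBE0-D3(BJ)/def2-TZVP//B3LYP-D3(BJ)/def2-SVP in the gas phase, in electronic energy, above the reactant at its lowest located minimum. In electronic energy in the gas phase, the change from B3LYP-D3(BJ)/def2-SVP to PBE0-D3(BJ)/def2-TZVP//B3LYP-D3(BJ)/def2-SVP moves the barrier, counted from the reactant at its lowest located minimum, by 0.0 kcal/mol: the two values count as about the same. Its counterpart for the whole step is a -59.9 kcal/mol reaction energy at PBE0-D3(BJ)/def2-TZVP//B3LYP-D3(BJ)/def2-SVP in the gas phase, in electronic energy, between the reactant and the product, each at its lowest located minimum.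

Two further functionals share that basis set. The first of them yields a 4.6 kcal/mol barrier at ωB97X-D/def2-TZVP//B3LYP-D3(BJ)/def2-SVP in the gas phase, in electronic energy, above the reactant at its lowest located minimum. In electronic energy in the gas phase, the change from B3LYP-D3(BJ)/def2-SVP to ωB97X-D/def2-TZVP//B3LYP-D3(BJ)/def2-SVP moves the barrier, counted from the reactant at its lowest located minimum, by 0.1 kcal/mol: the two values count as about the same. For the whole step it yields a -61.5 kcal/mol reaction energy at ωB97X-D/def2-TZVP//B3LYP-D3(BJ)/def2-SVP in the gas phase, in electronic energy, between the reactant and the product, each at its lowest located minimum.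

The second of them brings a 5.8 kcal/mol barrier at M06-2X/def2-TZVP//B3LYP-D3(BJ)/def2-SVP in the gas phase, in electronic energy, above the reactant at its lowest located minimum, and for the whole step a -59.8 kcal/mol reaction energy at M06-2X/def2-TZVP//B3LYP-D3(BJ)/def2-SVP in the gas phase, in electronic energy, between the reactant and the product, each at its lowest located minimum. In electronic energy in the gas phase, the change from B3LYP-D3(BJ)/def2-SVP to M06-2X/def2-TZVP//B3LYP-D3(BJ)/def2-SVP raises the barrier, counted from the reactant at its lowest located minimum, by 1.3 kcal/mol.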